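Bonds to make and break, by atom label, in this step: `N#Cc1ccc([C:3](/[CH:2]=[CH:8]\[CH:4]=[CH2:7])=[O:1])cc1>>N#Cc1ccc([C:3]2=[CH:2][CH:8]=[CH:4][CH2:7][O:1]2)cc1`. The step drawn here, read from left to right, is a 6 pi electrocyclic ring closure.

C7-O1 is the new bond, and C3-O1, C2-C3, C8-C2, C4-C8 and C7-C4 change their bond order. Now the reactant. It is a ketone: C3 is the carbonyl carbon, double-bonded to O1, and it carries a para-cyanophenyl ring and a dienyl chain attached through C2. The chain runs C2, C8, C4, C7, with double bonds C8-C2 and C7-C4 joined by the single bond C4-C8. As drawn, C8-C2 is a cis double bond: C3 and C4 stand on the same side of it. C7 is a methylene end with two hydrogens, while C2, C8 and C4 carry one hydrogen each. O1 is bonded to C3 alone, and the structure has no formal charges. The cyano group sits para to C3 on the aryl ring, and none of the bonds of that ring or of the cyano group is among those that change. The aryl ring is the one substituent on these six atoms beyond hydrogen, and O1 and C7 are the two ends of the chain.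

C3-O1 drops to a single bond. C2-C3 rises to a double bond. C8-C2 drops to a single bond. C4-C8 rises to a double bond. C7-C4 drops to a single bond. No hydrogen moves. The product has a new six-membered ring with one oxygen, closed by C7-O1: O1 is now an ether oxygen, C3 a ring carbon bearing the aryl ring, and C7 a methylene group bonded to O1.

On geometries from B3LYP-D3(BJ)/def2-SVP throughout: electronic energies in the gas phase, with barriers from the reactant at its lowest located minimum. Between B3LYP-D3(BJ)/def2-SVP and ωB97M-V/def2-TZVP this step's barrier moves by +1.1 kcal/mol: from 20.9 kcal/mol to 22.0 kcal/mol. The class's own record, 171 steps computed alike: a median move of +1.8 kcal/mol, eight of ten from +1.0 kcal/mol to +3.1 kcal/mol: this step lies inside that span. What to allow for on a next step of this class computed alike: 1.3 kcal/mol around the barrier at B3LYP-D3(BJ)/def2-SVP with the class's median added, as in eight of ten or more of these steps. Tried on this step: 22.7 kcal/mol expected, 22.0 kcal/mol found at ωB97M-V/def2-TZVP: off by 0.7 kcal/mol, inside the allowance.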